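Which bonds change in the step `[CH:1]#[CH:2].CO[B:3](OC)[Cl:6]>>CO[B:3](OC)/[CH:1]=[CH:2]\[Cl:6]`, and what barrier does it carry? The reacting carbons C1 and C2 of `[CH:1]#[CH:2]` each carry one hydrogen and are joined to one another by a triple bond. In `CO[B:3]([Cl:6])OC` the reacting boron B3 carries two methoxy groups, each bound through its oxygen, and its third neighbour is the chlorine Cl6. The step drawn here, read from left to right, is a haloboration of an alkyne, boron and the halogen adding to one side over four centres. Between these two molecules, C1-B3 forms, C2-Cl6 forms and B3-Cl6 breaks. C1-C2 is a triple bond on the left of the arrow and a double bond on the right. In the product `CO[B:3](/[CH:1]=[CH:2]\[Cl:6])OC`, C1 bears B3 and one hydrogen, C2 bears Cl6 and one hydrogen, and B3 and Cl6 stand cis across the double bond. B3 now has C1 as its third neighbour.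

In this class two molecules meet at the saddle point; its barriers here are measured from the separated molecules, at B3LYP-D3(BJ)/def2-SVP, on that level's own geometries and harmonic frequencies, each gas ideal at 1 atm, 298.15 K. To the electronic barrier are added the changes in zero-point energy and thermal enthalpy and the entropy term, which is minus the temperature times the change in entropy. For this step the calculation gives 29.0 kcal/mol in electronic energy and 40.3 kcal/mol in free energy: its correction is +11.3 kcal/mol. Two molecules become one unit at the saddle point, so free motion turns into vibration: the entropy term alone comes to +11.9 kcal/mol. Over 59 counted steps of the class: a median correction of +12.3 kcal/mol, +10.4 kcal/mol to +13.9 kcal/mol for four in five; this step's correction lies inside that range. On a further step of the class add 12.3 kcal/mol to the electronic barrier and keep a margin of 1.9 kcal/mol: that held in at least four of five counted steps. Tried on this step: 29.0 kcal/mol and 12.3 kcal/mol add up to 41.3 kcal/mol; the calculation gives 40.3 kcal/mol: 1.0 kcal/mol off, inside the margin.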